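Let us start with what the board shows. The diene `FC(F)(F)[C:7]([CH:5]=[CH2:3])=[CH2:4]` carries the trifluoromethyl group on C7, next to the methylene end C4. Across from it we draw the imine `C/[N:1]=[CH:6]/c1ccncc1`, with a methyl group on N1 and the 4-pyridyl ring on C6. The second imine, `CC/[CH:6]=[N:1]/C`, has a methyl group on N1 and an ethyl group on C6. We write out both reactions: `FC(F)(F)[C:7]([CH:5]=[CH2:3])=[CH2:4].C/[N:1]=[CH:6]/c1ccncc1>>C[N:1]1[CH2:3][CH:5]=[C:7](C(F)(F)F)[CH2:4][C@H:6]1c1ccncc1` for the 4-pyridyl member and `FC(F)(F)[C:7]([CH:5]=[CH2:3])=[CH2:4].CC/[CH:6]=[N:1]/C>>CC[C@@H:6]1[CH2:4][C:7](C(F)(F)F)=[CH:5][CH2:3][N:1]1C` for the ethyl member. Two bonds form, C4-C6 and C3-N1, while C6-N1, C3-C5 and C4-C7 drop to single bonds and C5-C7 rises to a double bond. The group we vary sits directly on C6, an atom that gains a new bond to C4 and keeps its bond to N1.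

From the structures alone the forecaster reasoned that the 4-pyridyl ring would lower the imine's empty orbital and make C6 more electrophilic toward the diene terminus. It reasoned that the ring could also delocalize the electron density that would build up as the new carbon-carbon bond formed. The forecaster argued that the ethyl group would offer none of this. It thought the conjugation of the ring with the imine would partly offset the gain. The forecaster expected the 4-pyridyl member to have the lower barrier, and it guessed a figure for the gap.

The setting, unless another is named: electronic energy, ωB97M-V/def2-TZVP//B3LYP-D3(BJ)/def2-SVP, the gas phase, with a barrier measured from the separated molecules. On the order of the two members, the blind forecast that the 4-pyridyl member would have the lower barrier holds: the barrier in electronic energy above the separated molecules at ωB97M-V/def2-TZVP//B3LYP-D3(BJ)/def2-SVP in the gas phase for the 4-pyridyl member, 19.6 kcal/mol, is lower than that for the ethyl member, 21.6 kcal/mol. The blind forecast of 2.5 kcal/mol for the gap by which the 4-pyridyl member would lie below the other, both barriers taken in electronic energy above the separated molecules at ωB97M-V/def2-TZVP//B3LYP-D3(BJ)/def2-SVP in the gas phase, came out 0.5 kcal/mol too large, which counts as a hit. In the calculation, from one member to the other, the barrier in electronic energy above the separated molecules at ωB97M-V/def2-TZVP//B3LYP-D3(BJ)/def2-SVP in the gas phase of the ethyl member lies 2.0 kcal/mol above that of the 4-pyridyl member. Alongside this, the barrier in electronic energy above the separated molecules at B3LYP-D3(BJ)/def2-SVP in the gas phase for the 4-pyridyl member, 12.1 kcal/mol, is lower than that for the ethyl member, 15.4 kcal/mol.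

We can now put the two saddle points side by side and go through them one bond at a time. By bond order is meant the Wiberg bond order in the IAO basis, by charge the IAO charge, at B3LYP-D3(BJ)/def2-SVP. C6 carries the change, and C4-C6 is the bond we ask about next. Here C4-C6 at the transition state of the 4-pyridyl member, 2.70 Å, is longer than that bond at the transition state of the ethyl member, 2.55 Å. We then walk round to the other new bond, where C3-N1 at the transition state of the 4-pyridyl member, 1.85 Å, is shorter than that bond at the transition state of the ethyl member, 1.89 Å. On C6 itself, the charge on C6 at the transition state of the ethyl member, 0.01 e, is more positive than that at the transition state of the 4-pyridyl member, -0.02 e. For the remaining reacting atoms we look along the ring, and the two members are about the same in the charge on C4, the charge on C3 and the charge on N1, all at the transition state.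

Each member also has its own balance between the two new bonds. Taking the members in turn, C3-N1 is further along than C4-C6 at the transition state of the 4-pyridyl member, and at the transition state of the ethyl member, C4-C6 is less advanced than C3-N1. As for the place on the path, the transition state is early in both members. Then we go to the end of the step, where the reaction energy in electronic energy between the separate, relaxed molecules of the two sides at ωB97M-V/def2-TZVP//B3LYP-D3(BJ)/def2-SVP in the gas phase for the 4-pyridyl member, -35.1 kcal/mol, and that for the ethyl member, -36.0 kcal/mol, are about the same.

One question remains on the board. Does the C4-C6 distance go along with the barrier here?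

In this pair the lower barrier in electronic energy above the separated molecules at ωB97M-V/def2-TZVP//B3LYP-D3(BJ)/def2-SVP in the gas phase goes with the longer C4-C6 distance at the transition state.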